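`Clc1cccc(/[CH:7]=[CH:8]/[CH2:5][SiH3:4])c1`

Can you take me through this rearrangement of a silicon compound bond by bond, and tell me how high the climb is?

Gladly. Si4-C7 has to form and Si4-C5 has to break, and the reaction as drawn is `Clc1cccc(/[CH:7]=[CH:8]/[CH2:5][SiH3:4])c1>>Clc1cccc([C@H:7]([SiH3:4])[CH:8]=[CH2:5])c1`.

Take your time over the left side of that line and keep to the labelled atoms. Si4 is the silicon, carrying three hydrogens, and it is bonded to C5, a methylene carbon. C5 is joined to C8 by a single bond, and C8 is joined to C7 by a double bond. C7 carries the benzene ring, which has a chlorine in the meta position.

Now read the right side in the same way. Si4 is bonded to C7, and C7 still carries the ring. C8 stands in the middle of the chain, with a double bond to C5, which is now a terminal methylene group. C5-C8 rises to a double bond and C8-C7 drops to a single bond. So the silicon has changed ends on a chain of three carbons, and the double bond has changed its place.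

The step drawn here, read from left to right, is a 1,3-silyl shift of an allylsilane.

Two conventions come in here, ready for the numbers. Energies are given in electronic energy at B3LYP-D3(BJ)/def2-SVP in the gas phase, unless something else is named, and a barrier is counted from the minimum at the reactant end of the path. Charges are IAO charges and bond orders are Wiberg bond orders in the IAO basis.

Now walk along the path with your eye on Si4 and its two neighbours, C5 and C7. 26% into the stretch of the path in which the bonds change, the electronic energy at B3LYP-D3(BJ)/def2-SVP in the gas phase stands at 36.4 kcal/mol above the minimum at the reactant end of the path; Si4-C7 is 2.57 Å long (bond order 0.07), Si4-C5 is 2.12 Å long (0.61).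

With those same atoms in view, where does the transition state lie? The transition state comes at 53% of the stretch of the path in which the bonds change. And how far have the bond changes come at that spot? Judged by how far the bond changes have come at the transition state, 53% on average (under 40% early, over 60% late), the transition state is central; the per cent of the stretch says where it lies on the way, which is another measure.

Stay at that spot and look again at Si4, between C5 and C7. 53% into the stretch of the path in which the bonds change, the electronic energy at B3LYP-D3(BJ)/def2-SVP in the gas phase stands at 47.8 kcal/mol above the minimum at the reactant end of the path; Si4-C7 is 2.34 Å long (bond order 0.24), Si4-C5 is 2.42 Å long (0.21).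

The point at 53% of that stretch is not the path's end: its energy stands 41.4 kcal/mol above the minimum at the product end of the path. The step has a reaction energy in electronic energy between the minima at the two ends of the path at B3LYP-D3(BJ)/def2-SVP in the gas phase that comes to 6.4 kcal/mol.

So how high is the climb you asked about? The calculation gives a barrier of 47.8 kcal/mol in electronic energy above the minimum at the reactant end of the path at B3LYP-D3(BJ)/def2-SVP in the gas phase. Beside it stands a barrier of 47.1 kcal/mol in electronic energy above the minimum at the reactant end of the path at ωB97M-V/def2-TZVP//B3LYP-D3(BJ)/def2-SVP in the gas phase.

That leaves the two bonds at silicon. Do Si4-C5 and Si4-C7 change together or one after the other? Along the path Si4-C5 changes before Si4-C7.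

And which of the two has come further at the transition state? At the transition state, Si4-C7 is less advanced than Si4-C5.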